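The forecaster could see the structures, the bonds that change, the level and the medium. It could see no number of the calculation. I start from the same drawing: `C/[N+:7]([CH2-:1])=[CH:9]/[C:5](C)=O.CO/[CH:4]=[CH:6]/C>>CO[C@@H:4]1[C@H:9]([C:5](C)=O)[N:7](C)[CH2:1][C@H:6]1C`. The step drawn here, read from left to right, is a 1,3-dipolar cycloaddition of an azomethine ylide to an alkene. Partner A is `[CH2-:1]/[N+:7](C)=[CH:9]\[C:5](C)=O`, which bears C1, C5, N7 and C9, and partner B is `C/[CH:6]=[CH:4]/OC`, which bears C4 and C6.

I read partner A along its chain. C1 is a methylene end with a formal negative charge. N7 stands next to it, with a formal positive charge and a methyl group. C9 is double-bonded to N7 and bears the acetyl group through C5. Now partner B. C4 bears the methoxy group, C6 bears the methyl group, and a double bond joins them. Two bonds form: C9-C4 and C1-C6. Then C4-C6 and N7-C9 each drop to a single bond. The product holds a five-membered ring with nitrogen in it. That much I can commit to from the drawing alone.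

Now I follow the forecaster's reasoning. It reasoned that C1 would be the nucleophilic end of partner A. It reasoned that the carbonyl would attenuate C9. The forecaster thought the methoxy group would push electron density onto C6. It concluded that C6 would be the nucleophilic end of partner B and that C4 would be the electrophilic end. The forecaster judged the pairing of C1 with C6 to be mismatched in polarity. It argued that this mismatch should push the barrier up. The forecaster expected C9-C4 to be the shorter forming bond, since it would join the carbonyl-bearing carbon to the electrophilic ether carbon. C1-C6 should be the longer one, since it would bring two nucleophilic centres together. The transition state should come before the midpoint of the path.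

I leave that reasoning there and turn to the calculation. The first thing I want is the energy. Unless something else is named, barriers are counted from the separated molecules and given in electronic energy, in the gas phase, at ωB97M-V/def2-TZVP//B3LYP-D3(BJ)/def2-SVP. The transition state computed for this step is the endo one; the exo one lies lower in energy. Endo and exo go by the alkene's methyl group here, and not by its ether group. For the step as a whole, I write down a -53.9 kcal/mol reaction energy in electronic energy between the separate, relaxed molecules of the two sides at ωB97M-V/def2-TZVP//B3LYP-D3(BJ)/def2-SVP in the gas phase. Now the climb. On the geometries optimised at B3LYP-D3(BJ)/def2-SVP, the saddle point's and those of the minima on both sides, the barrier in electronic energy above the separated molecules in the gas phase comes to 3.0 kcal/mol at B3LYP-D3(BJ)/def2-SVP, 2.7 kcal/mol at B3LYP-D3(BJ)/6-31G(d), 5.9 kcal/mol at PBE0-D3(BJ)/def2-TZVP, 9.4 kcal/mol at ωB97X-D/def2-TZVP and 8.9 kcal/mol at ωB97M-V/def2-TZVP. The blind forecast of 19.0 kcal/mol for the barrier in electronic energy above the separated molecules at ωB97M-V/def2-TZVP//B3LYP-D3(BJ)/def2-SVP in the gas phase was 10.1 kcal/mol too high.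

Where do the frontier orbitals lie? I note the HOMO of partner B at -6.0 eV at B3LYP-D3(BJ)/def2-SVP and the LUMO of partner A at -1.3 eV at B3LYP-D3(BJ)/def2-SVP. The gap from the HOMO of partner B to the LUMO of partner A at B3LYP-D3(BJ)/def2-SVP, 4.7 eV, is smaller than the gap from the HOMO of partner A to the LUMO of partner B at B3LYP-D3(BJ)/def2-SVP, 6.3 eV.

Next, the saddle point itself. I take the bond that joins C9 to C4. The optimised structure has a C9-C4 distance of 2.77 Å at the transition state. The forecast of 2.15 Å for C9-C4 was 0.62 Å too short. For comparison, the path ends with a C9-C4 distance of 1.55 Å at the product end of the path.

Now the bond that joins C1 to C6. The saddle point carries a C1-C6 distance of 2.03 Å at the transition state. The forecast of 2.45 Å for C1-C6 was 0.42 Å too long. The path ends with a C1-C6 distance of 1.54 Å at the product end of the path.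

Distances alone leave me short of the bonding, so I move on to that. The bond orders are of Wiberg's kind, in the IAO basis and the charges are IAO charges, at B3LYP-D3(BJ)/def2-SVP. How far have the forming bonds come? The saddle point has a C9-C4 bond order of 0.18 at the transition state and a C1-C6 bond order of 0.48. Other bonds have moved as well, with a C4-C6 bond order of 1.40, a C9-C5 bond order of 1.24 and a C1-N7 bond order of 1.28. In terms of progress, C9-C4 has made 19% of its change in bond order, and C1-C6 has made 48% of its change in bond order. The two forming bonds have made 33% of their change in bond order on average. The blind forecast that the transition state would be early holds: the transition state is early.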